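`[H]/[O+:4]=[C-:9]/[C:1](=C)/[C:6](C)=N/C`

The question: what does exchanging the methyl group on C6 for an amino group do to the barrier of the step that takes `[H]/[O+:4]=[C-:9]/[C:1](=C)/[C:6](C)=N/C` to `C=C=C(O)/C(C)=N/C` and `[H]/[O+]=[C-]/C(=C)/C(N)=N/C` to `C=C=C(O)/C(N)=N/C`?

As drawn, C9 carries the protonated oxygen O4 and stands next to C1. C1 carries a terminal methylene group and is bonded to C6. C6 carries the varied group and a double bond to a nitrogen, and that nitrogen bears a methyl group. The step moves C6 from C1 to C9: C9-C6 forms and C6-C1 breaks. C9-O4 drops to a single bond and C9-C1 rises to a double bond. The varied group sits on the atom that gains one bond and loses another. At the transition state, C1, C6 and C9 form a ring of three atoms, and C9-O4 lies outside it.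

The forecaster pictured C9 as a carbene-like centre with a vacant orbital. The forecaster reasoned that the bridging carbon C6 would have to lend electron density to that centre. The forecaster argued that the amino group would stabilise positive character on C6 better than a methyl group could. The forecaster expected the amino member to have the lower barrier, and it expected a clear margin between the two barriers.

Turning to the barriers, energies are given in electronic energy at ωB97M-V/def2-TZVP//B3LYP-D3(BJ)/def2-SVP in the gas phase, unless something else is named, and a barrier is counted from the minimum at the reactant end of the path. The blind forecast that the amino member would have the lower barrier does not hold: the barrier in electronic energy above the minimum at the reactant end of the path at ωB97M-V/def2-TZVP//B3LYP-D3(BJ)/def2-SVP in the gas phase for the methyl member, 26.2 kcal/mol, is lower than that for the amino member, 31.6 kcal/mol. On the size of the gap, the blind forecast of 2.0 kcal/mol for the gap by which the amino member would lie below the other, both barriers taken in electronic energy above the minimum at the reactant end of the path at ωB97M-V/def2-TZVP//B3LYP-D3(BJ)/def2-SVP in the gas phase, came out 7.4 kcal/mol too large. In the calculation, the barrier in electronic energy above the minimum at the reactant end of the path at ωB97M-V/def2-TZVP//B3LYP-D3(BJ)/def2-SVP in the gas phase of the amino member lies 5.4 kcal/mol above that of the methyl member.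

Now the transition states, where the bond orders are of Wiberg's kind, in the IAO basis, at B3LYP-D3(BJ)/def2-SVP. The inquiry starts where the variation sits, at C6, with the bond that C6 makes to C9. Here the share of its change in bond order that C9-C6 has made at the transition state of the methyl member, 55%, and the share of its change in bond order that C6-C9 has made at the transition state of the amino member, 50%, are about the same. The bond that C6 gives up comes next: the share of its change in bond order that C6-C1 has made at the transition state of the methyl member, 39%, and that at the transition state of the amino member, 39%, are about the same. Within the methyl member, C9-C6 is further along than C6-C1 at the transition state of the methyl member. For the pair of bonds at C6, the mean share of their change in bond order that the two forming and breaking bonds have made at the transition state of the methyl member, 47%, and that at the transition state of the amino member, 44%, are about the same. On how evenly the bonds change, the synchronicity at the transition state of the methyl member, 0.83, and that at the transition state of the amino member, 0.87, are about the same. As for the place on the path, the transition state is central in both members.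

The step ends at the two products drawn above, and at that end the reaction energy in electronic energy between the minima at the two ends of the path at ωB97M-V/def2-TZVP//B3LYP-D3(BJ)/def2-SVP in the gas phase for the methyl member, -37.0 kcal/mol, is lower than that for the amino member, -35.2 kcal/mol.

Two further barriers complete the answer. The methyl member also shows a barrier for the methyl member of 23.5 kcal/mol in electronic energy above the minimum at the reactant end of the path at B3LYP-D3(BJ)/def2-SVP in the gas phase. The amino member also shows a barrier for the amino member of 28.1 kcal/mol in electronic energy above the minimum at the reactant end of the path at B3LYP-D3(BJ)/def2-SVP in the gas phase.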